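How high is the barrier of this step, and what exactly does that word count from?

Good question, and the structures come first. Here is the step as drawn: `O=[S@@:5]1[CH2:2][CH:7]=[CH:3][C@@H:9](c2ccoc2)[O:4]1>>O=[S:5]=[O:4].c1cc(/[CH:9]=[CH:3]/[CH:7]=[CH2:2])co1`. On the left stands one six-membered ring, made of S5, C2, C7, C3, C9 and O4. S5 carries an oxygen outside the ring and is bonded to the methylene end C2. C9 carries the furyl group and is bonded to the ring oxygen O4. Between C2 and C9 sits the double bond C7-C3.

As drawn, from left to right, this step is a retro-hetero-Diels-Alder loss of sulfur dioxide from a sultine to a diene.

Reading the drawing across the arrow, C2-S5 breaks and C9-O4 breaks. C7-C3 drops to a single bond. C2-C7 rises to a double bond, C3-C9 rises to a double bond, and O4-S5 rises to a double bond.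

Now think as someone would who has only these drawings. The forecaster expected the furyl group to conjugate with the developing C3-C9 double bond. That conjugation should steady both the transition state and the product diene and should lower the barrier somewhat. The forecaster reasoned that the sulfur-oxygen bond in the ring should be weak. The loss of the ring should not be a difficult process. For the overall energy, the forecaster reasoned that two sigma bonds would be traded for a pi bond in the diene and a strong sulfur-oxygen pi bond. It expected the diene to gain extended conjugation with the furan ring. It judged that the fragmentation should be mildly uphill in electronic energy.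

Now to the calculation. Energies are given in electronic energy at ωB97M-V/def2-TZVP//B3LYP-D3(BJ)/def2-SVP in the gas phase, unless something else is named, and a barrier is counted from the reactant at its lowest located minimum. With that convention in place, the step has a barrier in electronic energy above the reactant at its lowest located minimum at ωB97M-V/def2-TZVP//B3LYP-D3(BJ)/def2-SVP in the gas phase that comes to 20.1 kcal/mol. As for that climb, the blind forecast of 21.0 kcal/mol for the barrier in electronic energy above the reactant at its lowest located minimum at ωB97M-V/def2-TZVP//B3LYP-D3(BJ)/def2-SVP in the gas phase was 0.9 kcal/mol too high, which counts as a hit.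

You asked where the count starts, so look at the left end of the path. The minimum at the reactant end of the path is a starting point of its own. Counted from there, the calculation has a barrier in electronic energy above the minimum at the reactant end of the path at ωB97M-V/def2-TZVP//B3LYP-D3(BJ)/def2-SVP in the gas phase that comes to 20.1 kcal/mol.

Now hold the geometries still and change only the method that prices them. On the geometries optimised at B3LYP-D3(BJ)/def2-SVP, the saddle point's and those of the minima on both sides, the barrier in electronic energy above the reactant at its lowest located minimum in the gas phase comes to 14.4 kcal/mol at B3LYP-D3(BJ)/def2-SVP, 23.6 kcal/mol at M06-2X/6-31G(d), 20.2 kcal/mol at M06-2X/def2-TZVP, 19.4 kcal/mol at PBE0-D3(BJ)/def2-SVP and 20.1 kcal/mol at ωB97M-V/def2-TZVP. Each of the other levels can then be set beside the level that produced the geometries. Set against B3LYP-D3(BJ)/def2-SVP, M06-2X/6-31G(d)//B3LYP-D3(BJ)/def2-SVP raises the barrier, counted from the reactant at its lowest located minimum, by 9.2 kcal/mol, both in electronic energy in the gas phase. Next, set against B3LYP-D3(BJ)/def2-SVP, M06-2X/def2-TZVP//B3LYP-D3(BJ)/def2-SVP raises the barrier, counted from the reactant at its lowest located minimum, by 5.8 kcal/mol, both in electronic energy in the gas phase. Likewise, set against B3LYP-D3(BJ)/def2-SVP, PBE0-D3(BJ)/def2-SVP//B3LYP-D3(BJ)/def2-SVP raises the barrier, counted from the reactant at its lowest located minimum, by 5.0 kcal/mol, both in electronic energy in the gas phase.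

What remains is where the step leads. The step shows a reaction energy of 4.1 kcal/mol in electronic energy between the minima at the two ends of the path at ωB97M-V/def2-TZVP//B3LYP-D3(BJ)/def2-SVP in the gas phase. It also shows a reaction energy of 2.8 kcal/mol in electronic energy between the minima at the two ends of the path at B3LYP-D3(BJ)/def2-SVP in the gas phase. The calculation also gives a reaction energy of 5.7 kcal/mol in electronic energy between the separate, relaxed molecules of the two sides at ωB97M-V/def2-TZVP//B3LYP-D3(BJ)/def2-SVP in the gas phase. The blind forecast of 9.0 kcal/mol for the reaction energy in electronic energy between the separate, relaxed molecules of the two sides at ωB97M-V/def2-TZVP//B3LYP-D3(BJ)/def2-SVP in the gas phase was 3.3 kcal/mol too high.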